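`O=[c:4]1[o:9][c:6](-c2ccc(-c3cccc(F)c3)cc2)[n:3][s:8]1`

The bonds that have to break are C6-O9 and S8-C4, and the reaction drawn in full names every atom involved: `O=[c:4]1[o:9][c:6](-c2ccc(-c3cccc(F)c3)cc2)[n:3][s:8]1>>O=[C:4]=[O:9].Fc1cccc(-c2ccc([C:6]#[N+:3][S-:8])cc2)c1`. As drawn, from left to right, this step is a loss of carbon dioxide from a 1,3,4-oxathiazol-2-one to a nitrile sulfide.

The reactant `O=[c:4]1[o:9][c:6](-c2ccc(-c3cccc(F)c3)cc2)[n:3][s:8]1` is built on a five-membered ring of two carbons, one oxygen, one sulfur and one nitrogen. Starting from the carbonyl carbon C4, the ring runs through O9 to C6, on to N3 and S8, and back to C4. The step gives two products. One is `O=[C:4]=[O:9]`, made up of C4, O9 and the carbonyl oxygen that C4 bears in the reactant. The other is the nitrile sulfide `Fc1cccc(-c2ccc([C:6]#[N+:3][S-:8])cc2)c1`, which keeps C6, N3 and S8 as a chain.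

C6-O9 breaks, and S8-C4 breaks. These two cuts divide the ring atoms into a fragment of two, C4 and O9, and a fragment of three, C6, N3 and S8. As drawn, no pair of atoms that is unconnected in the reactant ends up bonded in the products. What has to be made is extra bond order on links that are already there. C4-O9 rises to a double bond, and C6-N3 rises to a triple bond. The nitrogen-sulfur bond stays in place within the chain.

At the reacting atoms, C4 bears the carbonyl oxygen, and C6 bears the one carbon substituent of the ring. That substituent is a para-disubstituted benzene ring, whose opposite position carries a second benzene ring, and this second ring has a fluorine meta to the bond between the two rings. N3, S8 and O9 bear no substituent, and each has just its two ring neighbours. C4 goes from three neighbours to two, and so does C6, which keeps N3 and its benzene ring. O9 and S8 each go from two neighbours to one. The reactant as drawn has no formal charges, and neither has the carbon dioxide. In the nitrile sulfide, N3 has a positive formal charge and the terminal S8 a negative one.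

How far along the path from the ring to the two products does the saddle point of this step lie?

How far a bond has come means the share that it has made of its change in Wiberg bond order between the path's two ends; energies are electronic, at B3LYP-D3(BJ)/def2-SVP, in the gas phase, counted from the minimum at the reactant end of the path. 33.8 kcal/mol is the barrier, +8.5 kcal/mol the reaction energy. The saddle point in numbers: C6-O9 2.05 Å (bond order 0.27) and S8-C4 2.20 Å (bond order 0.52). The 44 steps of its class, computed alike, have a median of 62% for how far the two breaking bonds have come at the saddle point, and eight of ten lie between 61% and 63%; here it is 62% on the mean: this step lies at that median. Of these steps the half with a reaction energy of +8.6 kcal/mol or under has its saddle points at a median of 62%, the other half at 62%: within a point of each other: in this class the two halves do not part; this step is of the less uphill half. Three classes, computed alike and ordered by their median reaction energies, each with that median and, behind it, the median of how far the bonds have come at its saddle points: a retro-Diels-Alder loss of dinitrogen from the bicyclic adduct of an azine and an alkene, 196 steps: -35.2 kcal/mol, 39%; a [2+2] cycloaddition of a ketene with a carbonyl compound to a beta-lactone, 342 steps: -30.7 kcal/mol, 34%; this step's class, 44 steps: +8.6 kcal/mol, 62%. Of every 100 steps of this step's class 100 have the bond in C6-O9's place further along at the saddle point, 0 the one in S8-C4's place, and in 0 the two are level or no call can be made; in this step C6-O9 is the further along. Eight of ten or more of the steps of this step's class keep within one point of its median; allow for as much on a next step of the class. On the same geometries the more reliable ωB97M-V/def2-TZVP gives this step a barrier of 41.5 kcal/mol and a reaction energy of +17.5 kcal/mol. At ωB97M-V/def2-TZVP the median reaction energy for this step's class would be about +18 kcal/mol in place of +8.6 kcal/mol.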